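The forecaster thought at once of a ring of six atoms. It pictured a hydrogen going from nitrogen to carbon while the chain fragments in the same motion.

Let me read the structures myself before I go on. The reactant is `C=[C:4](C)/[N:1]=[C:7](C)\[C:6](C)=[N:9]/[H]`. H9 sits on N9. N9 is double-bonded to C6. C6 is single-bonded to C7. C7 is double-bonded to N1. N1 is single-bonded to C4, the inner carbon of the isopropenyl group. The products are `C[C:7]#[N:1]`, `C[C:6]#[N:9]` and `C=[CH:4]C`. One molecule gives three. What must change? C4-H9 forms. N9-H9 breaks. C7-C6 breaks. C4-N1 breaks. C6-N9 and C7-N1 are drawn double in the reactant and triple in the products. The reacting atoms H9, N9, C6, C7, N1 and C4 form a ring of six.

Now the barrier, as the forecaster saw it. The forecaster reasoned that two nitriles and an alkene are very stable products, and it thought that this should pull the barrier down. It reasoned that C4 could accept the hydrogen while shedding nitrogen. It thought the conjugated chain would let the electrons reorganise smoothly. Against that, the forecaster argued that three sigma bonds break at once and that the imine hydrogen is not acidic in the gas phase. So the barrier was expected to be lower than that of an ordinary retro-ene fragmentation.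

Then the geometry. The forecaster expected the hydrogen transfer to be about evenly divided between N9 and C4, so N9-H9 should be stretched to a matching degree. It expected C4-N1 to be considerably extended beyond a normal single bond, and it thought that the fragments would stay short of separation. The forecaster judged bond making and bond breaking to be both partial. It reasoned that a step releasing energy but demanding extensive reorganisation should have a central transition state.

Now the calculation. I take geometry before energy. The saddle point shows 1.19 Å for C4-H9 and 1.49 Å for N9-H9 and 1.84 Å for C7-C6 and 2.06 Å for C4-N1 at the transition state.

How far has each bond changed there? I need a definition: by bond order is meant the Wiberg bond order in the IAO basis, by charge the IAO charge, at B3LYP-D3(BJ)/def2-SVP on the data set's geometries. On the hydrogen: C4-H9 stands at 67% of its change in bond order at the transition state, and N9-H9 stands at 70% of its change in bond order. On the two skeletal bonds: C4-N1 stands at 66% of its change in bond order, and C7-C6 stands at 44% of its change in bond order. I set these two side by side: C4-N1 is further along than C7-C6 at the transition state. The bond orders say it too: the bond order of C7-C6 at the transition state, 0.55, is larger than that of C4-N1, 0.37. The two carbon-nitrogen multiple bonds show a bond order of 2.32 for C6-N9 at the transition state and a bond order of 2.30 for C7-N1. Over the whole ring: on average the four forming and breaking bonds stand at 62% of their change in bond order.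

Now I need energies, and a convention for them: the level is B3LYP-D3/TZVP in the gas phase and the energies are given in electronic energy, unless something else is named; a barrier is counted from the reactant as the data set optimised it on its own. The energies are the RGD1 data set's own, at B3LYP-D3/TZVP; the set assigned the saddle point to this reaction with a trained classifier and reports no path followed from it at a DFT level; bond orders and charges are ours, at B3LYP-D3(BJ)/def2-SVP on the data set's geometries. The calculation gives a barrier of 75.4 kcal/mol in electronic energy at B3LYP-D3/TZVP in the gas phase (above the reactant as the data set optimised it on its own). For the balance between the two sides it gives a 6.0 kcal/mol reaction energy in electronic energy at B3LYP-D3/TZVP in the gas phase (between the molecules of the two sides, each as the data set optimised it on its own). The calculation thus puts the step uphill in electronic energy, so the forecaster's guess that energy is released does not hold at this level. For the way back it gives a reverse barrier in electronic energy at B3LYP-D3/TZVP in the gas phase (above the separate products, each as the data set optimised it on its own) that comes to 69.4 kcal/mol.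

I go through the items one at a time. On the barrier: the blind forecast of 37.0 kcal/mol for the barrier in electronic energy at B3LYP-D3/TZVP in the gas phase (above the reactant as the data set optimised it on its own) was 38.4 kcal/mol too low. On the N-H bond: the blind forecast of 1.28 Å for N9-H9 at the transition state was 0.21 Å too short. On the carbon-nitrogen single bond: the forecast of 2.00 Å for C4-N1 was 0.06 Å too short, which counts as a hit. On the position of the saddle point: the blind forecast that the transition state would be central does not hold: the saddle point is late.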